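`CN1CCN=C1c1cc[c:2]([C:1](=O)[N:5]2[C@@H:3]([C:6](=O)O)[CH2:8][N:4](S(=O)(=O)c3cc4cc(Cl)ccc4[nH]3)[CH2:7][CH2:9]2)cc1`

The part that moves is the ring C9-C7-N4-C8-C3-N5 in this molecule: `CN1CCN=C1c1cc[c:2]([C:1](=O)[N:5]2[C@@H:3]([C:6](=O)O)[CH2:8][N:4](S(=O)(=O)c3cc4cc(Cl)ccc4[nH]3)[CH2:7][CH2:9]2)cc1`. What happens here is a piperazine ring moving out of its chair. N5 and N4 lie across the ring from each other. N5 bears an aroyl group through C1, and the aryl ring of that group carries a methylated dihydroimidazole at its far end. N4 bears a sulfonyl group joined to a chloroindole, C3 bears the carboxylic acid carbon C6, and C7, C8 and C9 are methylene carbons. The origin of both geometries and energies is the neural network potential OrbMol v2.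

The forecaster began with the nitrogens, reading N5 as an amide nitrogen joined to the aroyl carbonyl and N4 as a sulfonamide nitrogen only mildly pyramidal, with both flattening the ring. The ring therefore started with less ideal staggering than cyclohexane and with softer torsions, and the forecaster looked for a chair-to-twist barrier a little below the carbocyclic value and a somewhat smaller gap between the end points. The acid carbon C6 was placed axial on C3, as an equatorial group would clash in-plane with the amide substituent on N5. That strain was taken to persist along the path, stiffening the C3-N5 torsion and pushing most of the motion to the C7, C8 and C9 side, around N4. The forecaster pictured the transition region as a half-chair-like form with eclipsing along C7-C9 or C3-C8 and some loss of amide planarity, partly relieved as the sulfonyl group rotated and N4 adjusted its pyramidality. In the twist-boat the acid was thought likely to come nearer the sulfonyl oxygens or the amide carbonyl, where a gas-phase hydrogen bond could offset part of the penalty. The forecaster allowed that the start might already enjoy some of this contact, and on these grounds committed to figures for the barrier and the end point.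

The calculation opens with the geometry. From the chair the ring moves to a twist-boat. In the chair, C6 on C3 is axial. A chair with an axial group need not be the lower of the ring's two chairs. Readings of the ring follow it through the step. At the transition state the total pucker of the ring comes to 0.50 Å; it is 0.51 Å in the chair and 0.70 Å in the twist-boat. At the saddle point the angle sum at N4 comes to 360°; it is about 360° in the chair and about 355° in the twist-boat. The departure from flat about C1-N5 measures about 20° in the transition state. The potential imitates ωB97M-V/def2-TZVPD. The energies come next. The scale is gas-phase electronic energy, from the starting form. The step crosses an 8.7 kcal/mol barrier. A single initial conformer lies behind the barrier. The forecast of 9.0 kcal/mol for the barrier came out 0.3 kcal/mol too high. The step ends 2.1 kcal/mol above its start. The guess for the end minus the start, 4.0 kcal/mol, lay 1.9 kcal/mol too high. The twist-boat sits behind a return barrier of 6.6 kcal/mol. This is the first leg of a ring inversion; the way on to the other chair was not computed.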